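`Cl[C:2]1=[CH:3][CH2:9][C:8](=[O:6])[CH2:4]1>>[O+:6]#[C-:8].Cl[C:2]([CH:3]=[CH2:9])=[CH2:4]`

`C[Si](C)(C)[C:2]1=[CH:3][CH2:9][C:8](=[O:6])[CH2:4]1>>C[Si](C)(C)[C:2]([CH:3]=[CH2:9])=[CH2:4].[C-:8]#[O+:6]`

Taken from left to right as drawn, the one reaction is a cheletropic loss of carbon monoxide from a cyclic ketone to a diene and so is the other.

Same in both: the left-hand side is one molecule, a five-membered ring of C2, C3, C9, C8 and C4, with the ketone oxygen O6 on C8 and a ring double bond at C3-C2. The right-hand side is two molecules: carbon monoxide, which holds C8 and O6, and the diene, an open chain running C4, C2, C3, C9. Two bonds break, C9-C8 and C4-C8, and the ring is gone with them. In the diene, C3-C9 rises to a double bond, C2-C4 rises to a double bond, and C3-C2 drops to a single bond. C8-O6 is drawn double on the left and triple on the right. The one change between the members is the group on C2: a chlorine atom in the chloro member, and a trimethylsilyl group, bonded through its silicon, in the trimethylsilyl member. On both sides of each reaction that group stands on C2, an atom whose bonds to C3 and C4 change. C2 is not part of either breaking bond: C4 lies between it and C8, and C3 lies between it and C9.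

A difference of 1.0 kcal/mol or less is too close to call; above that, the lower reaction energy is the more negative or less positive one; only the medium changes; the reaction energies stay electronic and at B3LYP-D3(BJ)/def2-SVP; a reaction energy is, for both members, the difference between the separate, relaxed molecules of the two sides, left-hand side subtracted from right-hand side; the same structures, those optimised in the gas phase, are used in both media.

In the gas phase the chloro member shows a reaction energy of 28.3 kcal/mol, the trimethylsilyl member one of 31.0 kcal/mol; the two differ by 2.7 kcal/mol, with the chloro member the lower.

The chloro member has a reaction energy of 29.4 kcal/mol in a conductor-like polarizable continuum model of toluene, the trimethylsilyl member one of 32.2 kcal/mol; the chloro member's reaction energy is the lower of the two, by 2.8 kcal/mol.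

On paper, the trimethylsilyl member's reaction forwards and the chloro member's backwards add up to an exchange, whose energy is the trimethylsilyl member's reaction energy less the chloro member's.

From the gas phase to the conductor-like model of toluene, +1.1 kcal/mol is the shift of the chloro member's reaction energy and +1.2 kcal/mol that of the trimethylsilyl member's; with its sign, the difference is +2.7 kcal/mol before and +2.8 kcal/mol after the change, 0.1 kcal/mol apart.

In this class, where 320 pairs of 264 reactions are counted, signs aside, the median is 1.3 kcal/mol for a reaction energy's shift and 0.2 kcal/mol for a difference's change, and 0.4 kcal/mol bounds the change in eight pairs out of ten; a lower member is named in the gas phase in 192 pairs; in the conductor-like model of toluene that member stays lower in 178, gives way in none, and the call is too close in 14; this pair is part of that count.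

For a pair of the class that was not counted, take the difference as it stands in the gas phase and use that value in the conductor-like model of toluene: eight pairs out of ten stay within 0.4 kcal/mol; the lower member stays the lower in 178 of 192 pairs that can be ranked; one reaction energy alone shifts by 1.3 kcal/mol in the median, at least double the 0.2 kcal/mol of a difference; the counts compare one setting with the other and give no verdict on the continuum model.

Held against that rule, this pair's difference changes by 0.1 kcal/mol, within the rule's 0.4 kcal/mol; in the gas phase as in the conductor-like model of toluene, the lower reaction energy belongs to the chloro member.

How often such an estimate holds was counted on some computed cases of the class; for further cases it may hold less often.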